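Let us start at the reactant end, where you have two separate molecules and every bond still stands as drawn. One is `[O:4]=[CH:7][OH:3]`, with C7 carrying a doubly bonded O4 and a hydroxyl oxygen O3. The other is `N=[C:6](N)[NH2:2]`, where C6 holds three nitrogens, one of them the amino nitrogen N2. The product is `[H]/N=[C:6](/N)[O:4][CH:7]([OH:3])[NH2:2]`.

What has to happen to get there? Read it off the drawings. N2-C7 forms. C6-O4 forms. C6-N2 breaks. C7-O4 drops to a single bond. The amino group thus leaves C6 and ends up on C7, while O4 takes its place on C6. Trace the atoms N2, C7, O4 and C6 with your finger and you have a ring of four; O3 hangs outside it on C7.

That leaves you with questions. Do the three bonds change in one go or one after the other? Where on the path does the transition state lie? How high is it?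

Two conventions are needed now. On energies: unless something else is named, an energy here is an electronic energy at B3LYP-D3(BJ)/def2-SVP in the gas phase, and a barrier is counted from the complex of the two partners. On bonds: bond orders are Wiberg bond orders in the IAO basis.

Now walk along the path. Look at the start of the stretch and check how the nitrogen stands between its old carbon and its new one, and how distant O4 is from C6: 1% into the stretch of the path in which the bonds change, the electronic energy at B3LYP-D3(BJ)/def2-SVP in the gas phase stands at 28.0 kcal/mol above the complex of the two partners; N2-C7 is 2.31 Å long (bond order 0.09), C6-O4 is 2.63 Å long (0.00), C6-N2 is 1.40 Å long (1.08).

What do you look at next? Keep your eye on the same three distances, and on the energy, at the middle of the stretch: 50% into that stretch the energy stands at 69.3 kcal/mol; N2-C7 is 1.58 Å long (bond order 0.74), C6-O4 is 2.04 Å long (0.19), C6-N2 is 1.62 Å long (0.76).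

Set the two points side by side yourself and read each bond in turn.

Where is the top? The calculation finds that the transition state lies at 64% of the stretch of the path in which the bonds change. Is that a special position among the bond changes? Judged by how far the bond changes have come, the transition state is central.

Now the question of sequence. Is there a pause anywhere on the way? In the calculation, along the path the bonds change in one stage. And inside that, who moves when? Take the two new bonds of the ring: along the path C6-O4 lags behind N2-C7. Take the two bonds at the nitrogen: along the path C6-N2 lags behind N2-C7.

How high is the summit, then? The path itself has a barrier in electronic energy above the complex of the two partners at B3LYP-D3(BJ)/def2-SVP in the gas phase that comes to 74.5 kcal/mol. On the same geometries, a second energy evaluation yields a barrier in electronic energy above the complex of the two partners at ωB97M-V/def2-TZVP//B3LYP-D3(BJ)/def2-SVP in the gas phase that comes to 69.2 kcal/mol.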